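Which bonds have to be made and broken in `COC(=O)C[N+:4](=[CH2:3])[O-:5].O=C(C(F)(F)F)[CH:2]=[CH2:7]>>COC(=O)C[N:4]1[CH2:3][CH2:7][C@@H:2](C(=O)C(F)(F)F)[O:5]1`, and how high is the barrier of this step in two kinds of calculation? As drawn, from left to right, this step is a 1,3-dipolar cycloaddition of a nitrone to an alkene. C3-C7 and O5-C2 are the two bonds to be made. Nothing is broken outright: C3-N4 drops to a single bond, and C7-C2 drops to a single bond. The nitrone is `COC(=O)C[N+:4](=[CH2:3])[O-:5]`. Its C3 is a methylene end, double-bonded to N4 and carrying two hydrogens. N4 has a formal positive charge and three neighbours: C3, O5 and a methylene carbon that leads to a methyl ester group. O5 is bonded to N4 alone and has a formal negative charge. The alkene is `O=C(C(F)(F)F)[CH:2]=[CH2:7]`. Its C7 is a terminal methylene carbon with two hydrogens. Its C2 carries one hydrogen and a ketone carbonyl, and the other side of that carbonyl is a trifluoromethyl group. The labels pair the ends: the methylene end C3 of the nitrone meets the terminal C7 of the alkene, and O5 meets C2, the alkene carbon that carries the ketone. The ester arm and the trifluoromethyl group stay as drawn. What is new in `COC(=O)C[N:4]1[CH2:3][CH2:7][C@@H:2](C(=O)C(F)(F)F)[O:5]1` is a saturated ring of five atoms, closed through the two new bonds. The charges on N4 and O5 are gone, O5 stays bonded to N4, and C2, now bearing O5, C7, its hydrogen and the ketone, is a stereocentre drawn with one configuration.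

Barriers from the complex of the two partners, in electronic energy, in the gas phase, on geometries optimised at B3LYP-D3(BJ)/def2-SVP. This step's numbers are for its exo transition state, which lies above the endo one. From the separated molecules this step's barrier at B3LYP/def2-SVP reads 3.9 kcal/mol; they first bind to a complex 6.2 kcal/mol below them, and from that complex the barriers here are counted. The depth of the complex is no sharp number here: in a double-zeta basis close partners borrow each other's basis functions, and that lowers both the complex and the transition state by a few kcal/mol against the separated molecules. The barrier of this step: 10.1 kcal/mol at B3LYP/def2-SVP; 9.4 kcal/mol at B3LYP-D3(BJ)/def2-SVP; the move, -0.7 kcal/mol. The 386 steps of its class computed alike show -2.1 kcal/mol in the median for that change, eight of ten between -3.4 kcal/mol and -1.1 kcal/mol: this step lies over the upper end of that span. What to allow for on a next step of this class computed alike: 1.3 kcal/mol around the barrier at B3LYP/def2-SVP with the class's median added, as in eight of ten or more of these steps. This step's own sum, 8.0 kcal/mol, misses its barrier at B3LYP-D3(BJ)/def2-SVP by 1.4 kcal/mol: more than the allowance; taken as it is, the barrier at B3LYP/def2-SVP misses that at B3LYP-D3(BJ)/def2-SVP by 0.7 kcal/mol; this step is itself among the 386 steps counted.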